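The bonds to make and break can be read off the drawing `C[SiH:2](C)[CH2:1]/[CH:5]=[CH:9]/c1ccc(Cl)cc1>>C[SiH:2](C)[C@@H:9](c1ccc(Cl)cc1)[CH:5]=[CH2:1]`: Si2-C9 forms and Si2-C1 breaks. The step drawn here, read from left to right, is a 1,3-silyl shift of an allylsilane. On the left, the silicon, which carries two methyl groups and one hydrogen, sits on the methylene carbon C1, and C5 and C9 share the double bond, with the chlorine-bearing benzene ring on C9. On the right, the silicon stands on C9, next to that ring, and the chain ends in a vinyl group. So C1-C5 rises to a double bond and C5-C9 drops to a single bond, while the silicon travels from one end of the three-carbon chain to the other.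

Anyone planning this shift wants to know the barrier, yet the same saddle point can carry several numbers. How high is it? From which starting point is it counted? How far does it move when the method changes, and when a continuum medium surrounds the molecule? Where does the step end up?

A figure needs a convention, and what follows is electronic energy at ωB97M-V/def2-TZVP on geometries from B3LYP-D3(BJ)/def2-SVP in the gas phase wherever nothing else is named, with each barrier counted from the reactant at its lowest located minimum. The allylsilane faces a 47.8 kcal/mol barrier in electronic energy above the reactant at its lowest located minimum at ωB97M-V/def2-TZVP//B3LYP-D3(BJ)/def2-SVP in the gas phase. A second starting point lies at the end of the path itself. There the step shows a 47.7 kcal/mol barrier in electronic energy above the minimum at the reactant end of the path at ωB97M-V/def2-TZVP//B3LYP-D3(BJ)/def2-SVP in the gas phase.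

Next, keep the geometries and change the method. The barrier in electronic energy above the reactant at its lowest located minimum in the gas phase, always with the saddle point and the minima on both sides as optimised at B3LYP-D3(BJ)/def2-SVP, comes to 48.2 kcal/mol at B3LYP-D3(BJ)/def2-SVP, 48.4 kcal/mol at B3LYP-D3(BJ)/6-31G(d), 48.1 kcal/mol at M06-2X/6-31G(d), 50.3 kcal/mol at ωB97X-D/6-311+G(d,p) and 47.8 kcal/mol at ωB97M-V/def2-TZVP. Each of these can be set against the method that produced the geometries. Going from B3LYP-D3(BJ)/def2-SVP to B3LYP-D3(BJ)/6-31G(d)//B3LYP-D3(BJ)/def2-SVP, in electronic energy in the gas phase, moves the barrier, counted from the reactant at its lowest located minimum, by 0.2 kcal/mol, which counts as about the same. The next comparison takes another functional. Going from B3LYP-D3(BJ)/def2-SVP to M06-2X/6-31G(d)//B3LYP-D3(BJ)/def2-SVP, in electronic energy in the gas phase, moves the barrier, counted from the reactant at its lowest located minimum, by 0.1 kcal/mol, which counts as about the same. One more swap remains to look at. Going from B3LYP-D3(BJ)/def2-SVP to ωB97X-D/6-311+G(d,p)//B3LYP-D3(BJ)/def2-SVP, in electronic energy in the gas phase, raises the barrier, counted from the reactant at its lowest located minimum, by 2.1 kcal/mol.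

Now the molecule gets surroundings, with two continuum treatments for each of two solvents. Going from the gas phase to a conductor-like polarizable continuum model of acetonitrile at B3LYP-D3(BJ)/def2-SVP, in electronic energy, lowers the barrier, counted from the reactant at its lowest located minimum, by 1.5 kcal/mol. The second treatment of that solvent comes next. Going from the gas phase to the SMD (solvation model based on density) continuum model of acetonitrile at B3LYP-D3(BJ)/def2-SVP, in electronic energy, lowers the barrier, counted from the reactant at its lowest located minimum, by 1.3 kcal/mol. Then the other solvent takes its place. Going from the gas phase to a conductor-like polarizable continuum model of toluene at B3LYP-D3(BJ)/def2-SVP, in electronic energy, moves the barrier, counted from the reactant at its lowest located minimum, by 0.8 kcal/mol, which counts as about the same. Its second treatment closes the series. Going from the gas phase to the SMD (solvation model based on density) continuum model of toluene at B3LYP-D3(BJ)/def2-SVP, in electronic energy, moves the barrier, counted from the reactant at its lowest located minimum, by 0.1 kcal/mol, which counts as about the same.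

Where does the step lead? The path ends with a reaction energy in electronic energy between the minima at the two ends of the path at ωB97M-V/def2-TZVP//B3LYP-D3(BJ)/def2-SVP in the gas phase that comes to 4.1 kcal/mol. The calculation also has a reaction energy in electronic energy between the minima at the two ends of the path at B3LYP-D3(BJ)/def2-SVP in the gas phase that comes to 5.7 kcal/mol.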